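`C[C:6]1=[C:8](C)[NH:4][CH2:3][CH2:5]O1`

The bonds to make and break, C5-C6 and C5-C3, stand in `C[C:6]1=[C:8](C)[NH:4][CH2:3][CH2:5]O1>>C[C@:6]1(/[C:8](C)=[NH+:4]\[CH2-:3])O[CH2:5]1`. Sorted by what happens to the bonds, this step stands with steps that start from one molecule, from a public data set, recomputed alike, in which likewise a carbon-carbon bond forms, a carbon-carbon bond breaks, a carbon-nitrogen single bond becomes a double bond and a carbon-carbon double bond becomes a single bond. Of a structure only the changing bonds, and which of them have an atom in common, decide on membership; 9 non-hydrogen atoms is the largest member's size.

Note to self, start with the reactant: a six-membered ring that runs C6, C8, N4, C3, C5, the ring oxygen and back to C6. C6 and C8 are the two ends of the ring's carbon-carbon double bond, and each bears a methyl group. C6 is also bonded to the ring oxygen, and C8 to N4. N4 carries one hydrogen and links C8 to C3. C3 and C5 are neighbouring methylene carbons, and C5 is the one bonded to the ring oxygen.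

In the step, C5-C3 breaks and the six-membered ring opens, C5-C6 forms, and C6-C8 drops to a single bond. New in the product is a three-membered ring of C5, C6 and the oxygen, an epoxide. C6 now bears four non-hydrogen neighbours and is drawn as a stereocentre. C8 now has a double bond to N4, and N4 bears a formal plus charge. C3 is now a terminal methylene carbon with a formal minus charge, attached to N4.

Gas phase, electronic energies, barriers from the minimum at the reactant end of the path; the geometries come from B3LYP-D3(BJ)/def2-SVP. The barrier of this step: 86.4 kcal/mol at B3LYP/def2-SVP; 86.5 kcal/mol at B3LYP-D3(BJ)/def2-SVP; the move, +0.1 kcal/mol. Eight of ten of the 38 steps of its class computed alike show a move between -2.3 kcal/mol and +0.2 kcal/mol, with a median of -1.1 kcal/mol: this step lies inside that span. A median move of -1.1 kcal/mol is less than the scatter around it: the allowance counts for more than the median; for a next step of this class computed alike, add the class's median to its barrier at B3LYP/def2-SVP and allow 1.3 kcal/mol either way for the barrier at B3LYP-D3(BJ)/def2-SVP: the sum lay that near in eight of ten or more of the steps counted. If nothing is added, this step's barrier at B3LYP/def2-SVP is 0.1 kcal/mol off the one at B3LYP-D3(BJ)/def2-SVP; once the median is added the distance is 1.2 kcal/mol (the sum: 85.3 kcal/mol): within the allowance; here the barrier at B3LYP/def2-SVP taken as it is lies nearer than the sum. The 38 steps counted include this step.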